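Six reacting atoms form the ring in which the bonds change, and at the transition state they lie as a boat: `C[C:4]([O:8][CH2:1][C:7](c1ccccc1)=[CH2:3])=[S:6]>>C[C:4](=[O:8])[S:6][CH2:3][C:7](c1ccccc1)=[CH2:1]`. The step drawn here, read from left to right, is a [3,3] rearrangement of an O-allylic thiono compound to the S-allylic thiolo compound, drawn as one step. The reactant holds sulfur S6 in a double bond to C4, and its oxygen O8 links C4 to an allylic chain that runs from the methylene carbon C1 through C7 to the terminal methylene carbon C3, with the double bond of the chain between C7 and C3. The product holds O8 in the double bond to C4, and its sulfur S6 links C4 to an allylic chain that runs from the methylene carbon C3 through C7 to the terminal methylene carbon C1. On the product side S6-C3 is the new bond, joining sulfur to the carbon that ends the chain in the reactant. O8-C1 breaks, and the oxygen keeps C4 as its one bonded partner. Inside the ring, C4-O8 rises to a double bond and S6-C4 drops to a single bond. C1-C7 rises to a double bond and C7-C3 drops to a single bond. A methyl group sits on C4 and a phenyl group on C7. Throughout this class one molecule becomes another; a single level serves throughout, B3LYP-D3(BJ)/def2-SVP in the gas phase, for geometries and harmonic frequencies too; a reaction energy here is the product side's energy less the reactant side's, taken between the reactant and the product, each at its lowest located minimum; free energies are for ideal gases at 298.15 K, each species at 1 atm. This step's reaction energy: -12.5 kcal/mol in electronic energy, -13.4 kcal/mol in free energy; the correction is -0.9 kcal/mol. -0.3 kcal/mol is the entropy term by itself: with the count of molecules unchanged, translation carries over and rotation nearly so; the rest of the correction, -0.6 kcal/mol, is zero-point energy and thermal enthalpy. Class aside, over 14,077 computed steps in which one molecule becomes another, none larger than 26 non-hydrogen atoms, around a median of 0.0 kcal/mol, four in five of the corrections lie from -1.7 kcal/mol to +2.8 kcal/mol; for any such step of a class not counted here the electronic reaction energy stands as the estimate; margin 2.8 kcal/mol. Counting this class alone, 344 steps give a median correction of -1.0 kcal/mol, four in five between -1.8 kcal/mol and -0.2 kcal/mol; the step told here stands inside that range. On a further step of the class the estimate of the reaction energy in free energy is its electronic reaction energy less 1.0 kcal/mol, give or take 0.8 kcal/mol (how far that range reaches from its median); such a margin covers the correction alone and says nothing of how accurate either reaction energy is. Here the rule by the count of molecules leaves -12.5 kcal/mol as it stands, and the calculation gives -13.4 kcal/mol: a gap of 0.9 kcal/mol, inside that rule's margin of 2.8 kcal/mol. The class's rule, worked likewise: -12.5 kcal/mol less 1.0 kcal/mol gives -13.5 kcal/mol, 0.1 kcal/mol from the computed -13.4 kcal/mol, inside the class's margin of 0.8 kcal/mol; the nearer estimate is the class's.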